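`O=[S@:2]1[CH2:5][C:8](Oc2ccccc2)=[CH:4][CH2:1][O:9]1>>O=[S:2]=[O:9].c1ccc(O[C:8](=[CH2:5])[CH:4]=[CH2:1])cc1`

`O=[S@@:2]1[CH2:5][CH:8]=[CH:4][CH2:1][O:9]1>>O=[S:2]=[O:9].[CH2:5]=[CH:8][CH:4]=[CH2:1]`

The two reactions shown share their class: either one, taken from left to right as drawn, is a retro-hetero-Diels-Alder loss of sulfur dioxide from a sultine to a diene.

The single change between the two structures lies at C8: the phenoxy member carries a phenoxy group there, bonded through its oxygen, and the hydrogen member carries a hydrogen atom. The left-hand side of each reaction is one molecule, a sultine whose ring of six atoms runs through S2, C5, C8, C4, C1 and O9. S2 also bears a doubly bonded oxygen outside the ring, and the ring's carbon-carbon double bond lies between C8 and C4. The right-hand side is two molecules: sulfur dioxide, which holds S2 and O9, and a diene, which holds C5, C8, C4 and C1. Both reactions change the same bonds. C5-S2 breaks and C1-O9 breaks, and the ring is gone. C5-C8 rises to a double bond, as do C4-C1 and O9-S2. C8-C4 drops to a single bond and links the two double bonds of the diene. C8 is itself an atom whose bonds change, and the phenoxy group stands on it on both sides. On the left, C8 is next to C5, which loses its bond to S2. On the right, C8 is an inner carbon of the diene.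

Two reaction energies within 1.0 kcal/mol of each other are too close to call; otherwise the more negative one is named as the lower; structures are not part of the comparison: reactants and products are the gas-phase ones in both media; only the medium changes; the reaction energies stay electronic and at B3LYP-D3(BJ)/def2-SVP; right-hand side less left-hand side, taken between the separate, relaxed molecules of the two sides: that is either member's reaction energy.

In the gas phase the phenoxy member shows a reaction energy of 16.7 kcal/mol, the hydrogen member one of 14.4 kcal/mol; the hydrogen member's reaction energy is the lower of the two, by 2.3 kcal/mol.

The phenoxy member's reaction energy in a conductor-like polarizable continuum model of acetonitrile amounts to 16.6 kcal/mol, the hydrogen member's to 15.5 kcal/mol: a difference of 1.1 kcal/mol, and the hydrogen member lies lower.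

The difference, the hydrogen member's reaction energy less the phenoxy member's, is what a formal exchange would cost or give: the hydrogen member's reaction forwards together with the phenoxy member's backwards.

On going from the gas phase to the conductor-like model of acetonitrile the reaction energy of the phenoxy member shifts by -0.1 kcal/mol, the one of the hydrogen member by +1.1 kcal/mol; the difference reads -2.3 kcal/mol in the gas phase and -1.1 kcal/mol in the conductor-like model of acetonitrile and so changes by 1.2 kcal/mol.

From 221 reactions of this class 240 pairs were formed and counted: signs aside, the median is 0.6 kcal/mol for a reaction energy's shift and 0.3 kcal/mol for a difference's change, and 0.7 kcal/mol bounds the change in eight pairs out of ten; a lower member is named in the gas phase in 132 pairs; in the conductor-like model of acetonitrile that member stays lower in 120, gives way in none, and the call is too close in 12; this pair was itself counted.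

For one more pair from the class, take the difference as it stands in the gas phase and use that value in the conductor-like model of acetonitrile: eight pairs out of ten stay within 0.7 kcal/mol; the ranking is kept in 120 of 132 ranked pairs; the 0.3 kcal/mol of a difference compares with 0.6 kcal/mol for a reaction energy on its own: at least double; the counts compare one setting with the other and give no verdict on the continuum model.

Held against that rule, this pair's difference changes by 1.2 kcal/mol, outside the rule's 0.7 kcal/mol; in the gas phase as in the conductor-like model of acetonitrile, the lower reaction energy belongs to the hydrogen member.

How often such an estimate holds was counted on some computed cases of the class; for further cases it may hold less often.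

Oxidised sulfur needs a larger basis than def2-SVP. The gas-phase reaction energies are better taken from ωB97M-V/def2-TZVP, which on the same geometries gives +9.5 kcal/mol for the phenoxy member and +8.8 kcal/mol for the hydrogen member. By those values the two reaction energies are too close to rank. In acetonitrile, by the same solvent shifts as above, they become +9.4 kcal/mol for the phenoxy member and +9.9 kcal/mol for the hydrogen member, so there the two reaction energies are too close to rank.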